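`[H]/N=[C:1](\[CH:4]=O)[C:7](CN)=[CH2:2]`

I start with the ring of four reacting atoms at the saddle point: C1, C4, C2 and C7. I want to know what each of them does.

The starting structure is `[H]/N=[C:1](\[CH:4]=O)[C:7](CN)=[CH2:2]`. C1 is the imine carbon. It carries the formyl carbon C4 and it is joined to C7. C7 bears the aminomethyl group and is doubly bonded to the methylene end C2. That much I read straight off the drawing.

The product is `N=[C:1]=[C:7](CN)[CH2:2][CH:4]=O`. Here the formyl group sits on C2. So the formyl carbon has moved from one end of the three-carbon unit to the other. I commit to the bond list. C1-C4 breaks. C4-C2 forms. C7-C2 drops to a single bond. C1-C7 rises to a double bond, and C1 now holds two double bonds, one to nitrogen and one to C7. The aminomethyl group and the aldehyde oxygen keep their neighbours throughout.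

One bond breaks, one forms, and the migrating carbon closes the ring with the three carbons it travels across. Good. The step is clear to me.

Now the energies. The saddle point and the minima on both sides were optimised at B3LYP-D3(BJ)/def2-SVP; the other levels are single points on those geometries. Before any number I fix the convention: what follows is electronic energy at B3LYP-D3(BJ)/def2-SVP in the gas phase wherever nothing else is named, with each barrier counted from the minimum at the reactant end of the path.

How high is the climb for this formyl shift? And what does each of the other levels make of it? I take the geometry's own level at the head of the list, then the other two.

For the migration of C4, the barrier in electronic energy above the minimum at the reactant end of the path in the gas phase, always with the saddle point and the minima on both sides as optimised at B3LYP-D3(BJ)/def2-SVP, comes to 61.6 kcal/mol at B3LYP-D3(BJ)/def2-SVP, 60.0 kcal/mol at M06-2X/def2-TZVP and 62.6 kcal/mol at ωB97M-V/def2-TZVP.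

What lies at the other end of the path? At the geometry's own level the calculation finds a reaction energy of 3.6 kcal/mol in electronic energy between the minima at the two ends of the path at B3LYP-D3(BJ)/def2-SVP in the gas phase. The single points come next, with a reaction energy of 2.7 kcal/mol in electronic energy between the minima at the two ends of the path at M06-2X/def2-TZVP//B3LYP-D3(BJ)/def2-SVP in the gas phase. The third entry is a reaction energy of 3.9 kcal/mol in electronic energy between the minima at the two ends of the path at ωB97M-V/def2-TZVP//B3LYP-D3(BJ)/def2-SVP in the gas phase.

What remains is the shift against the geometry's own level: going from B3LYP-D3(BJ)/def2-SVP to M06-2X/def2-TZVP//B3LYP-D3(BJ)/def2-SVP, in electronic energy in the gas phase, lowers the barrier, counted from the minimum at the reactant end of the path, by 1.5 kcal/mol.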